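`C[C:3](C[CH:1]=O)=[C:6](N)N`

A: The bonds to be made are C6-H1 and C3-C1; the bond to be given up is C1-H1. The starting molecule is `C[C:3](C[CH:1]=O)=[C:6](N)N`. C1 is the aldehyde carbon and carries H1. One methylene group lies between C1 and C3. C3 bears a methyl group and is drawn with a double bond to C6, the carbon that holds both amino groups.

B: And where does it end?

A: At `C[C@:3]1([CH:6](N)N)C[C:1]1=O`. H1 leaves C1 and arrives on C6. C1 keeps its oxygen and binds C3, so C1, C3 and the methylene carbon make a three-membered ring with the carbonyl group in it. C6-C3 drops to a single bond.

B: Which atoms take part at the saddle point?

A: C1, H1, C6 and C3. At the saddle point these reacting atoms form a ring of four atoms.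

B: So the hydrogen crosses while the carbon-carbon bond closes, all in the same step. How high is the barrier, and how far does the number depend on the level chosen? Before any energy, give me the convention.

A: For everything below, the level is B3LYP-D3(BJ)/def2-SVP in the gas phase and the energies are given in electronic energy, unless something else is named; a barrier is counted from the minimum at the reactant end of the path. The saddle point and the minima on both sides of it were optimised there, and every other level is a single point on those structures.

B: Then the barriers, one level after another.

A: In the calculation, keeping the structures of the saddle point and of the minima on both sides as B3LYP-D3(BJ)/def2-SVP gave them, the barrier in electronic energy above the minimum at the reactant end of the path in the gas phase is 65.2 kcal/mol at B3LYP-D3(BJ)/def2-SVP, 65.3 kcal/mol at B3LYP/def2-SVP, 66.7 kcal/mol at M06-2X/def2-TZVP and 66.8 kcal/mol at ωB97M-V/def2-TZVP.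

B: Two of those levels share a functional name and a basis set. What does the dispersion term do to the climb?

A: On that point, at B3LYP-D3(BJ)/def2-SVP, in electronic energy, the D3(BJ) dispersion term moves the barrier, counted from the minimum at the reactant end of the path, by 0.1 kcal/mol, which counts as about the same.

B: What about the energy between the two ends of the path?

A: At the geometry's own level the step has a 28.7 kcal/mol reaction energy in electronic energy between the minima at the two ends of the path at B3LYP-D3(BJ)/def2-SVP in the gas phase. With the dispersion term left out, it has a 28.8 kcal/mol reaction energy in electronic energy between the minima at the two ends of the path at B3LYP/def2-SVP//B3LYP-D3(BJ)/def2-SVP in the gas phase. The third level yields a 25.1 kcal/mol reaction energy in electronic energy between the minima at the two ends of the path at M06-2X/def2-TZVP//B3LYP-D3(BJ)/def2-SVP in the gas phase. The fourth yields a 25.0 kcal/mol reaction energy in electronic energy between the minima at the two ends of the path at ωB97M-V/def2-TZVP//B3LYP-D3(BJ)/def2-SVP in the gas phase.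

B: Back to the barrier. How large are the shifts against the level of the geometry, in the same order of levels?

A: For the third level, set against B3LYP-D3(BJ)/def2-SVP, M06-2X/def2-TZVP//B3LYP-D3(BJ)/def2-SVP raises the barrier, counted from the minimum at the reactant end of the path, by 1.5 kcal/mol, both in electronic energy in the gas phase.

B: And for the fourth?

A: There, set against B3LYP-D3(BJ)/def2-SVP, ωB97M-V/def2-TZVP//B3LYP-D3(BJ)/def2-SVP raises the barrier, counted from the minimum at the reactant end of the path, by 1.7 kcal/mol, both in electronic energy in the gas phase.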